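In the reaction `C[C@H]1[C@H](Cl)[C@H:6]2[CH:1]=[CH:3][C@@H:9]1[C:5](=O)[O:8]2>>O=[C:5]=[O:8].C[C@H]1[C@H](Cl)[CH:6]=[CH:1][CH:3]=[CH:9]1`, the ring oxygen O8 is bonded to C6 and the carbonyl carbon C5 is bonded to C9; C6 has a chlorine-bearing carbon as its neighbour, C9 a methyl-bearing carbon, and each of C6 and C9 carries one hydrogen. As drawn, from left to right, this step is a retro-Diels-Alder loss of carbon dioxide from the bicyclic adduct of a 2-pyrone and an alkene.

What is each molecule? The left side is a single molecule, `C[C@H]1[C@H](Cl)[C@H:6]2[CH:1]=[CH:3][C@@H:9]1[C:5](=O)[O:8]2`, a cyclic ester built on a carbocycle of six members. A bridge of C5 and O8 spans that carbocycle between C6 and C9, and C5 also carries a carbonyl oxygen. C1 and C3 share the one carbon-carbon double bond. The right side has two molecules: carbon dioxide, `O=C=O`, and `C[C@@H]1C=CC=C[C@H]1Cl`, a cyclohexadiene with chlorine and methyl on neighbouring ring carbons.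

Which bonds are gone on the product side? C9-C5 and C6-O8 break. The carbon C5 and the oxygen O8 stay joined to each other and end up in carbon dioxide.

Which bonds are new? Every bond of the product side joins atoms that were already bonded on the left. O8-C5 rises to a double bond. C1-C6 and C9-C3 each rise to a double bond. C3-C1, which lies between those two, drops to a single bond.

The energies are electronic, in the gas phase; by reaction energy is meant the difference between the separate, relaxed molecules of the two sides; the two levels differ in how the energy is computed, not in the structures: the geometries are those of B3LYP-D3(BJ)/def2-SVP. For this step the calculation gives a reaction energy of -5.2 kcal/mol at M06-2X/def2-TZVP and of -3.6 kcal/mol at ωB97M-V/def2-TZVP; that is a shift of +1.6 kcal/mol. In this class, with 384 steps counted, shifts run from +1.4 kcal/mol to +2.4 kcal/mol in eight cases of ten, with a median of +1.8 kcal/mol; this step, one of those counted, lies inside that span. Given a further step of the class, the reaction energy at ωB97M-V/def2-TZVP is estimated as the one at M06-2X/def2-TZVP plus 1.8 kcal/mol, with a margin of 0.6 kcal/mol, that span's farthest reach from its median; what the margin covers is the shift's spread among the counted steps, not the error of either level. Worked on this step, -5.2 kcal/mol plus 1.8 kcal/mol makes -3.4 kcal/mol; the calculation at ωB97M-V/def2-TZVP has -3.6 kcal/mol; the two values lie 0.2 kcal/mol apart, inside the margin.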